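The case under discussion is `Cl[C:2]1=[CH:1][CH:8]=[CH:3]C1.COC(=O)C[CH:5]=[O:4]>>COC(=O)C[C@H:5]1[C@@:2]2(Cl)C[C@H:3]([CH:8]=[CH:1]2)[O:4]1`. On the left, a chlorine atom sits on C2, one end of the diene C2, C1, C8, C3 in a five-membered ring, and the ring methylene joins C2 to the other end, C3. On the partner, C5 is an aldehyde carbon doubly bonded to O4, and it carries a methylene that leads on to the methyl ester group. Two bonds must form, C2-C5 and C3-O4. C2-C1 drops to a single bond, C8-C3 drops to a single bond, C5-O4 drops to a single bond and C1-C8 rises to a double bond. In the transition state the reacting atoms form a ring of six atoms, and the arrangement is exo.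

The step drawn here, read from left to right, is a hetero-Diels-Alder reaction of a diene with a heterodienophile.

From these structures the forecaster reasoned that an aldehyde would be a poor dienophile. It expected a strong carbon-oxygen pi bond and an imperfect orbital match with a plain diene to put the barrier above that of an all-carbon analogue. The ester group should activate the aldehyde only slightly through the saturated methylene. The chlorine on C2 was thought to leave the diene roughly neutral in reactivity. The forecaster reasoned that two pi bonds would be traded for two sigma bonds. It expected the sacrifice of a strong carbonyl pi bond and the building of a bicyclic skeleton to make the step less exothermic than the all-carbon analogue.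

What the step costs can now be stated. Unless something else is named, an energy here is an electronic energy at ωB97M-V/def2-TZVP on geometries from B3LYP-D3(BJ)/def2-SVP in the gas phase and a barrier is counted from the separated molecules. For the saddle point the calculation arrives at a barrier of 20.8 kcal/mol at ωB97M-V/def2-TZVP//B3LYP-D3(BJ)/def2-SVP in the gas phase, in electronic energy, above the separated molecules. The blind forecast of 28.0 kcal/mol for the barrier in electronic energy above the separated molecules at ωB97M-V/def2-TZVP//B3LYP-D3(BJ)/def2-SVP in the gas phase proved 7.2 kcal/mol too high.

One saddle point can be quoted at several levels. Keeping the structures of the saddle point and of the minima on both sides as B3LYP-D3(BJ)/def2-SVP gave them, the barrier in electronic energy above the separated molecules in the gas phase is 15.4 kcal/mol at B3LYP-D3(BJ)/def2-SVP, 20.2 kcal/mol at M06-2X/6-311+G(d,p), 22.2 kcal/mol at ωB97X-D/6-311+G(d,p), 24.4 kcal/mol at ωB97X-D/def2-TZVP and 20.8 kcal/mol at ωB97M-V/def2-TZVP. Each of these values can also be read against the level of the geometry. Going from B3LYP-D3(BJ)/def2-SVP to M06-2X/6-311+G(d,p)//B3LYP-D3(BJ)/def2-SVP, in electronic energy in the gas phase, raises the barrier, counted from the separated molecules, by 4.8 kcal/mol, and going from B3LYP-D3(BJ)/def2-SVP to ωB97X-D/6-311+G(d,p)//B3LYP-D3(BJ)/def2-SVP, in electronic energy in the gas phase, raises the barrier, counted from the separated molecules, by 6.8 kcal/mol. In the same comparison, going from B3LYP-D3(BJ)/def2-SVP to ωB97X-D/def2-TZVP//B3LYP-D3(BJ)/def2-SVP, in electronic energy in the gas phase, raises the barrier, counted from the separated molecules, by 9.0 kcal/mol.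

Solvent shifts come last. At B3LYP-D3(BJ)/def2-SVP, in electronic energy, a conductor-like polarizable continuum model of acetonitrile in place of the gas phase raises the barrier, counted from the separated molecules, by 1.7 kcal/mol, and at B3LYP-D3(BJ)/def2-SVP, in electronic energy, the SMD (solvation model based on density) continuum model of acetonitrile in place of the gas phase raises the barrier, counted from the separated molecules, by 2.5 kcal/mol. The second solvent takes up the same two models. At B3LYP-D3(BJ)/def2-SVP, in electronic energy, a conductor-like polarizable continuum model of toluene in place of the gas phase moves the barrier, counted from the separated molecules, by 1.0 kcal/mol: the two values count as about the same. At B3LYP-D3(BJ)/def2-SVP, in electronic energy, the SMD (solvation model based on density) continuum model of toluene in place of the gas phase raises the barrier, counted from the separated molecules, by 2.0 kcal/mol.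

Where the step leads remains to be said. The step has a reaction energy of -5.8 kcal/mol at ωB97M-V/def2-TZVP//B3LYP-D3(BJ)/def2-SVP in the gas phase, in electronic energy, between the minima at the two ends of the path. The calculation also shows a reaction energy of -0.6 kcal/mol at B3LYP-D3(BJ)/def2-SVP in the gas phase, in electronic energy, between the minima at the two ends of the path. The step further has a reaction energy of -14.0 kcal/mol at ωB97M-V/def2-TZVP//B3LYP-D3(BJ)/def2-SVP in the gas phase, in electronic energy, between the separate, relaxed molecules of the two sides. The blind forecast of -14.0 kcal/mol for the reaction energy in electronic energy between the separate, relaxed molecules of the two sides at ωB97M-V/def2-TZVP//B3LYP-D3(BJ)/def2-SVP in the gas phase proved exactly right, which counts as a hit.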